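The ring of atoms in which the bonds change is where I start, and the drawing shows which atoms belong to it: `CCC[N-:4]/[N+:3](C)=[N:8]/C.Cl[C:7]#[CH:1]>>CCC[N:4]1[N:3](C)[N:8](C)[C:7](Cl)=[CH:1]1`. At the saddle point the reacting atoms form a ring of five atoms: N4, N3, N8, C7 and C1. Take the molecule on the left. It is an open chain of three nitrogens. N4 carries the propyl group and a formal minus charge. N3, in the middle, carries a methyl group and a formal plus charge. N8 carries the other methyl group and is double-bonded to N3. Now the molecule on the right, an alkyne with a triple bond between C7 and C1. C7 carries the chlorine and C1 carries the hydrogen.

The two ends of the nitrogen chain are the places where the alkyne gets tied in, and the product says which end goes to which carbon. N8, with its methyl group, is bonded to C7, the carbon with the chlorine. N4, with its propyl group, is bonded to C1, the carbon with the hydrogen. So two bonds form, N8-C7 and N4-C1, and the chain and the alkyne become one ring. In the same step N8-N3 drops to a single bond and C7-C1 drops to a double bond. The drawn product has a five-membered ring of three nitrogens in a row and two carbons, with every nitrogen carrying three single bonds and no formal charge left. The one double bond of the ring lies between C7 and C1. Nothing leaves: every atom of both molecules ends up in the product. How high is the barrier to this ring closure?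

No structure was relaxed in a solvent: each number there rests on single points at the gas-phase geometries and is set against the gas phase; energies are electronic, at B3LYP-D3(BJ)/def2-SVP, the barrier counted from the complex of the two partners; 0.5 kcal/mol or less counts as about the same. The calculation finds a barrier of 16.7 kcal/mol in the gas phase for this step. For acetonitrile, the conductor-like model raises the barrier by 1.3 kcal/mol; SMD raises it by 0.5 kcal/mol: the second counts as about the same as in the gas phase. For toluene, the conductor-like model raises the barrier by 0.7 kcal/mol; SMD lowers it by 0.2 kcal/mol: the second counts as about the same as in the gas phase. Of the two solvents in the conductor-like model, acetonitrile gives the higher barrier, by 0.6 kcal/mol. Charges are IAO charges. The labelled atoms are the three nitrogens N4, N3 and N8 of the chain and the two alkyne carbons C7 and C1, and at them N8-C7 and N4-C1 form, N8-N3 drops to a single bond and C7-C1 drops to a double bond. The labelled atoms bear 0.22 e less charge, whatever its sign, at the transition state than at the reactant end of the path. Take 100 steps computed alike whose labelled atoms bear over 0.10 e less charge, signs aside, at the transition state: acetonitrile in the conductor-like model lowers the barrier in 30 of them, leaves it about the same in 35 and raises it in 35; this step is among the 35 with the higher barrier; in SMD acetonitrile leaves this step's barrier about the same.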